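`CC[S:2]([CH2:3][CH3:9])=[N:5]C(=O)C(OC)OC`

Sulfur S2 carries two ethyl groups and is drawn with a double bond to nitrogen N5. One ethyl group is labelled: C3 is its methylene carbon, bonded to S2, and C9 is its methyl carbon, with H9 as one of the three hydrogens there. N5 bears an acyl group, and the carbon next to the carbonyl carries two methoxy groups and one hydrogen. As drawn, the reaction is `CC[S:2]([CH2:3][CH3:9])=[N:5]C(=O)C(OC)OC>>[CH2:9]=[CH2:3].CC[S:2][NH:5]C(=O)C(OC)OC`. As drawn, from left to right, this step is a syn elimination of a sulfilimine over five centres, the nitrogen taking the beta hydrogen, giving an alkene and a sulfenamide. The left side is one molecule, the sulfilimine. The right side is two molecules: ethene, built from C3 and C9 and their hydrogens, and the sulfenamide, which has the unlabelled ethyl group on S2 and the acyl group on N5. H9-N5 forms, and this gives the sulfenamide its hydrogen on nitrogen. H9-C9 breaks. C3-S2 breaks as well, and the two labelled carbons are then free of sulfur. C9-C3 rises to a double bond. The sulfur-nitrogen link is drawn double on the left and single on the right. A reaction energy here is the product side's energy less the reactant side's, taken between the separate, relaxed molecules of the two sides; a single level serves throughout, B3LYP-D3(BJ)/def2-SVP in the gas phase, for geometries and harmonic frequencies too; in this class one molecule becomes two. This step's reaction energy: -5.7 kcal/mol in electronic energy, -7.9 kcal/mol with zero-point energy; the correction is -2.2 kcal/mol. Every vibration keeps some energy even at absolute zero, its zero-point energy, and the correction is the change of that energy; where one molecule splits, some of its vibrations turn into translation and rotation of the two parts, which takes from the product side's zero-point energy. Class aside, over 8,900 computed steps in which one molecule becomes two, none larger than 27 non-hydrogen atoms, the corrections have -3.7 kcal/mol as their median, and four in five of them lie from -5.0 kcal/mol to -2.4 kcal/mol; for a step whose class is not counted, that gives the rule by the count of molecules: electronic reaction energy less 3.7 kcal/mol, margin 1.3 kcal/mol. -2.6 kcal/mol is the median correction of 95 counted steps of this one class; four in five of them lie from -3.0 kcal/mol to -2.3 kcal/mol; this step lies over that range. To estimate the reaction energy with zero-point energy of a further step of this class, take 2.6 kcal/mol off its electronic reaction energy and allow a margin of 0.4 kcal/mol, and at least four in five of the counted corrections lie that near the median; a margin here is on the correction alone, not on the reaction energy's own accuracy. This step by the count of molecules: -9.4 kcal/mol, against -7.9 kcal/mol from the calculation, a gap of 1.5 kcal/mol, outside the count's margin of 1.3 kcal/mol. The class's rule, worked likewise: -5.7 kcal/mol less 2.6 kcal/mol gives -8.3 kcal/mol, and that lies 0.4 kcal/mol from the computed -7.9 kcal/mol, inside the class's margin of 0.4 kcal/mol; of the two the class's rule lands nearer; since the class's margin is the longer side of the class's range, a step beyond the end nearer the median can still lie inside that margin.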